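`C1CC1C[C:2](=[O:6])[CH2:8][SiH3:3]`

What is the barrier of this step, and what value does it take in each kind of energy? In the reactant, the carbonyl carbon C2 carries O6 by a double bond, and its neighbour C8 is a methylene carbon that bears the silyl group through Si3. The third substituent on C2 is a methylene link to a cyclopropyl ring. The reaction as drawn is `C1CC1C[C:2](=[O:6])[CH2:8][SiH3:3]>>C1CC1C[C:2]([O:6][SiH3:3])=[CH2:8]`. As drawn, from left to right, this step is a 1,3-shift of a silyl group from carbon to oxygen. Silicon is thus bonded to C8 on the left and to O6 on the right, so C8, C2 and O6 form the chain along which it travels. The Si3-O6 bond forms and the Si3-C8 bond breaks. C8-C2 rises to a double bond, and C2-O6 drops to a single bond. The cyclopropyl ring and its methylene link are drawn alike on both sides.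

How high is the saddle point between these two structures? Where does each further kind of energy place it? And where does the step end?

A barrier needs its convention. Energies are given in electronic energy at ωB97M-V/def2-TZVP//B3LYP-D3(BJ)/def2-SVP in the gas phase, unless something else is named, and a barrier is counted from the reactant at its lowest located minimum. On that footing, the step has a 28.1 kcal/mol barrier in electronic energy above the reactant at its lowest located minimum at ωB97M-V/def2-TZVP//B3LYP-D3(BJ)/def2-SVP in the gas phase.

Zero-point energy is the energy of vibration that a molecule keeps even in its vibrational ground state. With this term included, the step has a 27.6 kcal/mol barrier in electronic energy with zero-point energy above the reactant at its lowest located minimum at ωB97M-V/def2-TZVP//B3LYP-D3(BJ)/def2-SVP in the gas phase. Going from electronic energy to electronic energy with zero-point energy at B3LYP-D3(BJ)/def2-SVP in the gas phase moves the barrier, counted from the reactant at its lowest located minimum, by 0.5 kcal/mol, which counts as about the same.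

Enthalpy comes next, and the step shows a 27.1 kcal/mol barrier in enthalpy above the reactant at its lowest located minimum at ωB97M-V/def2-TZVP//B3LYP-D3(BJ)/def2-SVP in the gas phase. Free energy follows, where the saddle point stands at the top of a 28.5 kcal/mol barrier in free energy (harmonic, 1 atm) above the reactant at its lowest located minimum at ωB97M-V/def2-TZVP//B3LYP-D3(BJ)/def2-SVP in the gas phase. Going from electronic energy to free energy (harmonic, 1 atm) at B3LYP-D3(BJ)/def2-SVP in the gas phase moves the barrier, counted from the reactant at its lowest located minimum, by 0.4 kcal/mol, which counts as about the same.

The treatment of the low modes is the next choice, and the Grimme form yields a 28.3 kcal/mol barrier in free energy (low modes after Grimme, 1 atm) above the reactant at its lowest located minimum at ωB97M-V/def2-TZVP//B3LYP-D3(BJ)/def2-SVP in the gas phase. Going from electronic energy to free energy (low modes after Grimme, 1 atm) at B3LYP-D3(BJ)/def2-SVP in the gas phase moves the barrier, counted from the reactant at its lowest located minimum, by 0.2 kcal/mol, which counts as about the same.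

The standard state is the last choice, and the harmonic treatment there yields a 28.5 kcal/mol barrier in free energy (harmonic, 1 M) above the reactant at its lowest located minimum at ωB97M-V/def2-TZVP//B3LYP-D3(BJ)/def2-SVP in the gas phase. With the low modes treated after Grimme, that standard state goes with a 28.3 kcal/mol barrier in free energy (low modes after Grimme, 1 M) above the reactant at its lowest located minimum at ωB97M-V/def2-TZVP//B3LYP-D3(BJ)/def2-SVP in the gas phase.

What remains is where the step leads: to the structure with silicon on O6 and the double bond between C8 and C2. The path ends with a -5.6 kcal/mol reaction energy in electronic energy between the minima at the two ends of the path at B3LYP-D3(BJ)/def2-SVP in the gas phase. The step also shows a -8.4 kcal/mol reaction energy in electronic energy between the minima at the two ends of the path at ωB97M-V/def2-TZVP//B3LYP-D3(BJ)/def2-SVP in the gas phase.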